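Both reactants are four-membered rings, `C[C:2]1(C)NC(N)[C:4]1=O` in the methyl member and `C[CH:2]1NC(N)[C:4]1=O` in the hydrogen member, and each meets one water molecule, `O`. The ring holds C2, a nitrogen, a carbon that bears an amino group, and the carbonyl carbon C4. The labelled reaction of the methyl member is `C[C:2]1(C)NC(N)[C:4]1=O.[OH2:9]>>C[CH:2](C)NC(N)[C:4](=O)[OH:9]`. Four bonds change: C2-C4 breaks, O9-H9 breaks, C2-H9 forms and C4-O9 forms. The four reacting atoms make a ring of four atoms at the transition state, and the product is one open-chain amino acid, `C[CH:2](C)NC(N)[C:4](=O)[OH:9]` or `C[CH2:2]NC(N)[C:4](=O)[OH:9]`. The varied group sits directly on C2, an atom that gives up one bond and takes on another. In the methyl member C2 bears two methyl groups; in the hydrogen member it bears one methyl group and one hydrogen.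

The forecaster reasoned that C2 would carry the electron pair of the breaking ring bond until the hydrogen arrives, so that it should look like a carbanion at the transition state. The forecaster argued that alkyl groups release electrons and would destabilise negative charge on C2. It also expected a second methyl group to get close to the incoming water in the tight four-centre arrangement. The forecaster thought that the opening of the doubly methylated ring would help somewhat, but expected this help to weigh too little.

An energy needs a convention: unless something else is named, an energy here is an electronic energy at B3LYP-D3/TZVP in the gas phase, and a barrier is counted from the separate reactants, each as the data set optimised it on its own. The energies are the RGD1 data set's own, at B3LYP-D3/TZVP; the set assigned each saddle point to its reaction with a trained classifier and reports no path followed from any of them at a DFT level; bond orders and charges are ours, at B3LYP-D3(BJ)/def2-SVP on the data set's geometries. On the one change at C2, the calculation gives this result: the barrier in electronic energy at B3LYP-D3/TZVP in the gas phase (above the separate reactants, each as the data set optimised it on its own) of the methyl member and that of the hydrogen member lie 0.3 kcal/mol apart, which counts as about the same.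

The transition states are read in bond orders and charges: bond orders are Wiberg bond orders in the IAO basis and charges are IAO charges, at B3LYP-D3(BJ)/def2-SVP on the data set's geometries. The bond to ask about next is the ring bond at C2. In one member, at the transition state of the methyl member, C2-C4 is further along than C2-H9, and at the transition state of the methyl member, C2-C4 is further along than O9-H9. In the other, at the transition state of the hydrogen member, C2-C4 is further along than C2-H9, and C2-C4 is further along than O9-H9 at the transition state of the hydrogen member. On the position of the saddle point, the transition state is central in both members. Set side by side, the two members are about the same in the share of its change in bond order that C2-H9 has made, the share of its change in bond order that C4-O9 has made, the share of its change in bond order that O9-H9 has made, the share of its change in bond order that C2-C4 has made, the charge on H9, the charge on O9 and the charge on C4, all at the transition state. The atom that bears the varied group stands apart: the charge on C2 at the transition state of the methyl member, -0.08 e, is more positive than that at the transition state of the hydrogen member, -0.24 e. For the product side, the calculation finds that the reaction energy in electronic energy at B3LYP-D3/TZVP in the gas phase (between the molecules of the two sides, each as the data set optimised it on its own) for the hydrogen member, -33.9 kcal/mol, and that for the methyl member, -34.6 kcal/mol, are about the same. On the two barriers: the blind forecast that the hydrogen member would have the lower barrier does not hold: the barrier in electronic energy at B3LYP-D3/TZVP in the gas phase (above the separate reactants, each as the data set optimised it on its own) for the hydrogen member, 50.1 kcal/mol, and that for the methyl member, 50.4 kcal/mol, are about the same.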